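Student: What happens to these two molecules, bond by bond, and how high is the barrier?

Tutor: Begin with the drawing: `F[C:7]([CH:8]=[CH2:1])=[CH2:2].C[C:6](c1ncco1)=[S:5]>>C[C@@:6]1(c2ncco2)[CH2:1][CH:8]=[C:7](F)[CH2:2][S:5]1`. C6 carries S5 through a double bond, a methyl group, and a five-membered ring holding one oxygen and one nitrogen, attached through the ring carbon between those two atoms. In the other molecule, C1 and C2 are the methylene ends of two double bonds, C7 bears a fluorine atom, and C8 bears one hydrogen. A single bond joins C7 and C8.

The step drawn here, read from left to right, is a hetero-Diels-Alder reaction of a diene with a thiocarbonyl compound. Partner A is `[CH2:1]=[CH:8][C:7](=[CH2:2])F`, which bears C1, C2, C7 and C8, and partner B is `C[C:6](=[S:5])c1ncco1`, which bears S5 and C6.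

Two bonds form, C1-C6 and C2-S5, and a ring of six atoms closes. C6-S5 drops to a single bond, C1-C8 and C7-C2 each drop to a single bond, and C8-C7 rises to a double bond.

How long are the two new bonds at the transition state? The optimised structure, with a single imaginary frequency of 386i cm-1, has C1-C6 at 2.38 Å and C2-S5 at 2.33 Å at the transition state. This transition state is endo, and its reacting atoms form a ring of six atoms.

The charges are IAO charges and the bond orders are of Wiberg's kind, in the IAO basis, at B3LYP-D3(BJ)/def2-SVP. How far has each new bond come? C1-C6 has made 29% of its change in bond order at the transition state, and C2-S5 has made 44% of its change in bond order. What of the thiocarbonyl bond and the link between C7 and C8? The same structure shows a C6-S5 bond order of 1.41 and a C8-C7 bond order of 1.31.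

Where does this point lie between reactant and product, and does the path pass through one stage or several? The transition state is early, and the path runs in one stage.

Now the energies: unless something else is named, barriers are counted from the separated molecules and given in electronic energy, in the gas phase, at ωB97X-D/def2-SVP//B3LYP-D3(BJ)/def2-SVP. How high is the barrier? The calculation gives a barrier that comes to 11.3 kcal/mol in electronic energy above the separated molecules at ωB97X-D/def2-SVP//B3LYP-D3(BJ)/def2-SVP in the gas phase.

What does it cost to bend each partner into shape? The electronic distortion energy of partner B at B3LYP-D3(BJ)/def2-SVP in the gas phase, 6.2 kcal/mol, is smaller than that of partner A, 17.6 kcal/mol. In the same calculation, the 17.6 kcal/mol of electronic energy to distort partner A, the 6.2 kcal/mol of electronic energy to distort partner B and the electronic interaction energy of -16.8 kcal/mol between them add up to the barrier of 7.0 kcal/mol in electronic energy above the separated molecules at B3LYP-D3(BJ)/def2-SVP in the gas phase.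

And where does the step end? It ends with a reaction energy of -41.9 kcal/mol in electronic energy between the separate, relaxed molecules of the two sides at ωB97X-D/def2-SVP//B3LYP-D3(BJ)/def2-SVP in the gas phase.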